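A chlorine atom on one partner and a trifluoromethyl group on the other are the groups at the reacting atoms of `O=[C:8]=[CH:4]Cl.O=[C:5]=[CH:1]C(F)(F)F>>O=[C:8]1[C@@H:4](Cl)[C:5](=O)[C@H:1]1C(F)(F)F`. In the ketene `O=[C:8]=[CH:4]Cl` the chlorine atom sits directly on C4, beside one hydrogen. In the ketene `O=[C:5]=[CH:1]C(F)(F)F` the trifluoromethyl group sits directly on C1, also beside one hydrogen, and its three fluorine atoms stand one carbon away from C1. The step drawn here, read from left to right, is a [2+2] cycloaddition of two ketenes to a cyclobutane-1,3-dione. Each ketene has a central carbon double-bonded to oxygen on one side and to an end carbon on the other. In the chlorine-bearing ketene C8 is the central carbon and C4 the end carbon; in the other ketene C5 is the central carbon and C1 the end carbon. C8 and C5 carry no substituent beyond the oxygen atom and the end carbon. Two bonds form in this step. C4-C5 forms between the end carbon bearing chlorine and the central carbon of the other ketene. C8-C1 forms between the end carbon bearing the trifluoromethyl group and the central carbon of the chlorine-bearing ketene. Each new bond joins an end carbon of one ketene to the central carbon of the other. C4-C8 drops to a single bond, and C1-C5 drops to a single bond. C8 and C5 keep their oxygen atoms as carbonyl groups, and the chlorine atom, the trifluoromethyl group and the hydrogens stay on the carbons that bear them. The product `O=[C:5]1[C@H:4](Cl)[C:8](=O)[C@@H:1]1C(F)(F)F` has a ring of four carbon atoms, with two carbonyl carbons set opposite each other. Around that ring the atoms run C8, C4, C5, C1 and back to C8. C4 stands between the carbonyl carbons C8 and C5, and C1 stands between the same two. C4 and C1 are not bonded to each other, nor are C8 and C5. In the product C4 carries the chlorine atom and one hydrogen, and C1 carries the trifluoromethyl group and one hydrogen. Each of these two carbons is a stereocentre, and the structure as drawn fixes the configuration at both. Counted from the complex of the two partners, the energies are electronic, at B3LYP-D3(BJ)/def2-SVP in the gas phase; how far a bond has come is measured by the share made of its change in Wiberg bond order from end to end of the path. The barrier comes to 18.0 kcal/mol, the reaction energy to -23.0 kcal/mol. The saddle point in numbers: C4-C5 1.82 Å (bond order 0.54) and C8-C1 2.65 Å (bond order 0.14). On the mean the two forming bonds have come 37% of their way at the saddle point; the 68 steps of its class computed alike show a median of 39%, eight of ten between 29% and 47%: this step lies inside that span. Cut in two at their median reaction energy, -27.8 kcal/mol, these steps part so: the more downhill half has its saddle points at a median of 33%, the other half at 43%: in this class the bonds have come less far at the saddle points of the more downhill steps; this step is of the less downhill half. Taken class by class, 87 classes computed alike: the classes' saddle points lie at a median of 27% in the third with the most downhill median reaction energies (-107.9 kcal/mol to -31.5 kcal/mol), 39% in the middle third, 51% in the third at the uphill end (-9.5 kcal/mol to +39.7 kcal/mol); this step's class, at -27.8 kcal/mol, belongs to the middle third; for related steps textbooks know this direction, the more downhill the earlier the saddle point, as the Hammond postulate. Over the steps of this step's class the bond in C4-C5's place is the further along at the saddle point in 99 of every 100, the one in C8-C1's place in 1; in 0 the two are level or no call can be made; in this step C4-C5 is the further along.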